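At the reactant end of the path stands `c1ccc([C@H:2]([CH:7]=[CH2:5])[O:4][C:8]#[N:9])nc1`. Carbon C2 carries four different partners: a pyridine ring, a hydrogen, the vinyl group made of C7 and C5, and the oxygen O4. O4 in turn is tied to C8, and C8 holds the terminal nitrogen N9 by a triple bond. The product is `c1ccc(/[CH:2]=[CH:7]/[CH2:5][N:9]=[C:8]=[O:4])nc1`. Reading one structure against the other gives the list of changes. N9-C5 forms, so that the nitrogen end of the three-atom unit becomes attached to the former terminal methylene carbon. O4-C2 breaks, which frees the oxygen from the carbon next to the pyridine ring. C2-C7 rises to a double bond and C7-C5 drops to a single bond, so the alkene moves by one position along the three-carbon chain. Within the migrating unit, C8-O4 rises to a double bond, while N9-C8 drops from a triple to a double bond. The atoms C2, C7, C5, N9, C8 and O4 are all involved, and at the transition state the reacting atoms form a ring of six atoms. The pyridine ring is drawn identically on both sides and takes no part in the list.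

Three questions are open. Where along the path does the transition state lie? How high is the barrier? Do the breaking of the carbon-oxygen bond and the making of the carbon-nitrogen bond go hand in hand, or one after the other?

Two conventions are needed to follow the path. On energies: unless something else is named, an energy here is an electronic energy at B3LYP-D3(BJ)/def2-SVP in the gas phase, and a barrier is counted from the minimum at the reactant end of the path. On bonding: by bond order is meant the Wiberg bond order in the IAO basis, by charge the IAO charge.

The place to look at the start of the stretch is the pair of bonds that are drawn differently in reactant and product, the one from oxygen to the carbon beside the pyridine ring and the gap between nitrogen and the methylene carbon. In the calculation, at 2% of the stretch of the path in which the bonds change the electronic energy at B3LYP-D3(BJ)/def2-SVP in the gas phase is 4.1 kcal/mol above the minimum at the reactant end of the path, with N9-C5 at 2.93 Å (bond order 0.02), O4-C2 at 1.59 Å (0.73).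

The next thing to locate is the top of the profile. On this path, the transition state lies at 27% of the stretch of the path in which the bonds change. The climb to it comes out as a barrier of 8.6 kcal/mol in electronic energy above the minimum at the reactant end of the path at B3LYP-D3(BJ)/def2-SVP in the gas phase. A single-point energy on the same geometries yields a barrier of 14.7 kcal/mol in electronic energy above the minimum at the reactant end of the path at ωB97M-V/def2-TZVP//B3LYP-D3(BJ)/def2-SVP in the gas phase.

Beyond the top, the same two contacts are worth a second look, now near the middle of the stretch, where the three-atom unit stands between its old anchor and its new one. The computed path shows that at 49% of the stretch of the path in which the bonds change the electronic energy at B3LYP-D3(BJ)/def2-SVP in the gas phase is 6.0 kcal/mol above the minimum at the reactant end of the path, with N9-C5 at 2.34 Å (bond order 0.27), O4-C2 at 2.27 Å (0.17).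

What remains is the question of sequence. As for that, along the path O4-C2 changes before N9-C5.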